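`C/[C:2](=[N:8]/[C:5](N)=O)[C:3](N)=O`

Notes for later, on a small skeleton shuffle. Start with what is drawn. C2 carries a methyl group, a double bond to N8 and a single bond to C3. C3 and C5 are the carbons of two carbamoyl groups: each has a doubly bonded oxygen and an amino group. The group with C3 sits on C2, and the group with C5 sits on N8, which links the two parts of the reactant. The reaction as drawn is `C/[C:2](=[N:8]/[C:5](N)=O)[C:3](N)=O>>C[C:2]#[N:8].N[C:5](=O)[C:3](N)=O`. Reading the two sides against each other: C5-C3 forms, C3-C2 breaks and C5-N8 breaks, so one bond forms and two break. C2-N8 is drawn double on the left and triple on the right. On the right, the methyl group stays on C2, and C3 and C5 are bonded directly, each still with its oxygen and its amino group. The reacting atoms C2, C3, C5 and N8 form a ring of four atoms at the transition state. Open for now: the height of the path and the place of its top.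

Two conventions for these notes. Energies are given in electronic energy at B3LYP-D3(BJ)/def2-SVP in the gas phase, unless something else is named, and a barrier is counted from the minimum at the reactant end of the path. Also, by bond order is meant the Wiberg bond order in the IAO basis.

What do C5-C3, C3-C2 and C5-N8 look like at the opening point of the stretch? In the calculation, 1% into the stretch of the path in which the bonds change, the electronic energy at B3LYP-D3(BJ)/def2-SVP in the gas phase stands at 25.4 kcal/mol above the minimum at the reactant end of the path; C5-C3 is 2.47 Å long (bond order 0.01), C3-C2 is 1.59 Å long (0.88), C5-N8 is 1.44 Å long (0.96).

Now look at C5, the atom with one bond to lose and one new bond to gain, and at C3 across the ring from N8. Next, 51% into that stretch the energy stands at 93.1 kcal/mol; C5-C3 is 2.15 Å long (bond order 0.21), C3-C2 is 2.08 Å long (0.42), C5-N8 is 1.76 Å long (0.57). At 51% of that stretch the path is not yet at its end: the energy there lies 91.8 kcal/mol above the minimum at the product end of the path. The calculation gives a reaction energy in electronic energy between the minima at the two ends of the path at B3LYP-D3(BJ)/def2-SVP in the gas phase that comes to 1.3 kcal/mol.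

Where on the stretch does the transition state lie? Computed, the transition state comes at 57% of the stretch of the path in which the bonds change.

How high is the top of the path? The climb comes out as a 96.1 kcal/mol barrier in electronic energy above the minimum at the reactant end of the path at B3LYP-D3(BJ)/def2-SVP in the gas phase, with a 95.5 kcal/mol barrier in electronic energy above the minimum at the reactant end of the path at ωB97M-V/def2-TZVP//B3LYP-D3(BJ)/def2-SVP in the gas phase beside it.

How far have the bond changes come at the top, taken over all of them? Judged by how far the bond changes have come at the transition state, 54% on average (under 40% early, over 60% late), the transition state is central; the per cent of the stretch says where it lies on the way, which is another measure.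

Now C3, the atom that swaps one carbon partner for another. At the transition state, C5-C3 is less advanced than C3-C2. The path has a single stage. With the geometries unchanged, a better level, ωB97M-V/def2-TZVP, gives this step a reaction energy of -2.0 kcal/mol. In electronic energy the path therefore ends below its start, not above.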